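Student: What happens when these three species meet, and how high is the barrier?

Tutor: Begin with the drawn structures: `CCCCCCCC[C@@H]1[C@H]([OH:2])[C@@H](O)[C@H](O)[C@H]2COC(=O)N21.CC(C)[C:5](=O)[n+:9]1ccc(N2CCCC2)cc1.CC(C)C(=O)[O-:4]>>CCCCCCCC[C@@H]1[C@H]([O:2][C:5](=O)C(C)C)[C@@H](O)[C@H](O)[C@H]2COC(=O)N21.CC(C)C(=O)[OH:4].c1c[n:9]ccc1N1CCCC1`. On the left stand the substrate, the isobutyryl pyrrolidinopyridinium and the isobutyrate. In the substrate O2 carries H2, and the carbon bearing O2 is bonded to the carbon with the octyl chain. In the cation C5 is the carbonyl carbon of the isobutyryl group, bonded to the ring nitrogen N9, which bears the positive charge. O4 carries the negative charge of the isobutyrate. On the right, O2-C5 is a new bond and H2-O4 forms, while C5-N9 breaks and O2-H2 breaks. In kind, the step is an acyl transfer from an acyl pyridinium ion to an alcohol, with a carboxylate taking the proton.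

Let us reason from the structures alone before any calculation enters. The forecaster saw the structures, the changing bonds, the method and what was asked, and no number. The forecaster judged the acyl pyridinium a very reactive electrophile. It reasoned that the carboxylate would be a strong base in the gas phase and that proton removal should strongly assist attack. The forecaster expected the reorganization of charge to cost some barrier. The pyrrolidino group should make the pyridine a poorer leaving group and the carbonyl somewhat less electrophilic. The branching of the isobutyryl group and the hydroxyl next to the octyl-bearing carbon should add some cost. The forecaster inferred one figure for the barrier from these points.

For the geometry, the forecaster reasoned that C5-N9 should be stretched at the transition state because the leaving group would be excellent once C5 began to pyramidalize. It reasoned that O2-C5 should be tight there because the proton would be largely transferred to the carboxylate and O2 would be alkoxide-like.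

Now to the calculation. The source of both energies and geometries is the neural network potential OrbMol v2. The potential stands in for ωB97M-V with def2-TZVPD. Every electronic energy holds a correction from a small network trained on related steps at the potential's target DFT level. For the energies, the scale is gas-phase electronic energy, from the minimum on the reactant side; at the start of the path the molecules form one complex. The calculation gives the step a barrier that comes to 13.8 kcal/mol. The blind forecast of 11.0 kcal/mol for the barrier was 2.8 kcal/mol too low. For the step as a whole it has a -12.4 kcal/mol reaction energy, between the path's two minima, where the products remain together as one complex. One conformer and arrangement of the partners was followed, and a lower one is not ruled out.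

Next, the bonds at the saddle point. For these, bond orders are of Wiberg's kind, from GFN2-xTB. The proton comes first. The reactant has an O2-H2 separation of 1.00 Å at the path's start, and the transition state has an O2-H2 distance of 1.43 Å at the saddle point. Beside it stand an O2-H2 bond order of 0.19 and an H2-O4 bond order of 0.64. On the carboxylate oxygen, the transition state shows H2-O4 of length 1.06 Å at the saddle, and the product shows H2-O4 measuring 0.99 Å at the path's end.

Turn now to the bond to the pyridine nitrogen. The transition state carries a C5-N9 bond order of 0.80. The reactant has C5-N9 of length 1.46 Å in the path's first minimum, and the optimised transition state has a C5-N9 separation of 1.54 Å at the saddle. The guess of 1.95 Å for C5-N9 proved 0.41 Å too long.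

That leaves the bond to the substrate's oxygen. The transition state carries an O2-C5 bond order of 0.35. The product has an O2-C5 separation of 1.34 Å in the path's last minimum, and the transition state has O2-C5 of length 1.93 Å at the saddle. The forecast of 1.70 Å for O2-C5 was 0.23 Å too short. The electronic energies hold no zero-point energy, and a hydrogen moves in this step. Not drawn is a hydrogen bond at the end, from the former H2 to a carbonyl oxygen (one bond from C5). The path ends with the pyridine off the carbon, and a shallow adduct in between cannot be ruled out at the reference level.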